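I start with what is drawn. The reactant is `[CH2:6]=[CH:8]/[CH:3]=[CH:7]/COC/[CH:1]=[CH:2]/N(C)C`. C2 carries the dimethylamino group and is double-bonded to C1. C1 is attached to a methylene, then the ether oxygen, then another methylene, which ends at C7. C7, C3, C8 and C6 make up the diene, and C6 is a plain methylene end.

Now the bonds. C6-C2 forms. C7-C1 forms. C8-C3 rises to a double bond. C6-C8 drops to a single bond, C3-C7 drops to a single bond, and C2-C1 drops to a single bond. The product `CN(C)[C@@H]1CC=C[C@@H]2COC[C@H]21` has a six-membered carbon ring fused to a five-membered ether ring. The transition state has the trans shape.

How high is the climb? The forecaster reasoned that the amino-bearing alkene and the plain diene are a poorly matched pair. It reasoned that the barrier should therefore stay near that of an unactivated cycloaddition. The forecaster thought that the short tether would pinch the approach, so it expected a value somewhat above the ideal case. For the reaction energy, the forecaster argued that trading two pi bonds for two sigma bonds should release much energy. It expected the fused bicycle and the lost conjugation of the enamine to temper that gain.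

I need a convention before any energy: the level is ωB97M-V/def2-TZVP//B3LYP-D3(BJ)/def2-SVP in the gas phase and the energies are given in electronic energy, unless something else is named; a barrier is counted from the reactant at its lowest located minimum. For this saddle point the calculation finds a barrier of 32.0 kcal/mol in electronic energy above the reactant at its lowest located minimum at ωB97M-V/def2-TZVP//B3LYP-D3(BJ)/def2-SVP in the gas phase. The blind forecast of 26.0 kcal/mol for the barrier in electronic energy above the reactant at its lowest located minimum at ωB97M-V/def2-TZVP//B3LYP-D3(BJ)/def2-SVP in the gas phase lies 6.0 kcal/mol under the calculated value. On the other side of the hill, the blind forecast of -33.0 kcal/mol for the reaction energy in electronic energy between the separate, relaxed molecules of the two sides at ωB97M-V/def2-TZVP//B3LYP-D3(BJ)/def2-SVP in the gas phase lies 4.5 kcal/mol under the calculated value.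

Next I change the kind of energy, one step at a time. With vibrations at rest included, going from electronic energy to electronic energy with zero-point energy at B3LYP-D3(BJ)/def2-SVP in the gas phase moves the barrier, counted from the reactant at its lowest located minimum, by 0.1 kcal/mol, which counts as about the same. One step further, going from electronic energy to enthalpy at B3LYP-D3(BJ)/def2-SVP in the gas phase moves the barrier, counted from the reactant at its lowest located minimum, by 0.9 kcal/mol, which counts as about the same. The free energy of activation is the free energy of the saddle point minus that of the chosen starting point, thermal and entropic terms included. For that step, going from electronic energy to free energy (harmonic, 1 atm) at B3LYP-D3(BJ)/def2-SVP in the gas phase raises the barrier, counted from the reactant at its lowest located minimum, by 2.3 kcal/mol. I treat the low modes after Grimme and get a barrier of 33.5 kcal/mol in free energy (low modes after Grimme, 1 atm) above the reactant at its lowest located minimum at ωB97M-V/def2-TZVP//B3LYP-D3(BJ)/def2-SVP in the gas phase. I switch the standard state and get a barrier of 33.5 kcal/mol in free energy (low modes after Grimme, 1 M) above the reactant at its lowest located minimum at ωB97M-V/def2-TZVP//B3LYP-D3(BJ)/def2-SVP in the gas phase.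

Last question: from where do I count? There is a second starting point, and from it the same saddle point has a barrier of 26.6 kcal/mol in electronic energy above the minimum at the reactant end of the path at ωB97M-V/def2-TZVP//B3LYP-D3(BJ)/def2-SVP in the gas phase.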